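The partners differ in what they carry. `CC[C:9](C)=[C:7]=O` has an ethyl group and a methyl group on C9, and C9 is doubly bonded to C7, which in turn is doubly bonded to oxygen. `O=[C:4]=[CH:5]Br` has the same cumulated chain of carbon, carbon and oxygen, with C4 as the carbon bound to oxygen and C5 as the terminal carbon, and C5 bears a bromine atom and a hydrogen atom. Both are ketenes, then, and each offers a substituted end and a carbon bound to oxygen.

The step as drawn is `CC[C:9](C)=[C:7]=O.O=[C:4]=[CH:5]Br>>CC[C@@:9]1(C)[C:7](=O)[C@@H:5](Br)[C:4]1=O`. Read across the arrow, it joins the substituted end of each partner to the oxygen-bearing carbon of the other. In the same step C9-C4 forms and C7-C5 forms, C9-C7 drops to a single bond and C5-C4 drops to a single bond. The product `CC[C@:9]1(C)[C:4](=O)[C@H:5](Br)[C:7]1=O` has a four-membered ring with two carbonyl groups. Its carbonyl carbons C7 and C4 are separated by C9 on one side and by C5 on the other. C9 retains its ethyl and methyl groups and C5 its bromine and hydrogen, and the drawing assigns a definite configuration at both centres. Oxygen stays doubly bonded to C7 and to C4 on both sides of the arrow. Every atom of the two ketenes is found in the product.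

How high is the barrier to this step? Energies are electronic, at B3LYP-D3(BJ)/def2-SVP; the barrier is counted from the complex of the two partners; each number in a solvent rests on single points at the gas-phase geometries and is set against the gas phase; 0.5 kcal/mol or less counts as about the same. The calculation assigns the step a barrier of 11.9 kcal/mol in the gas phase. In the conductor-like model acetonitrile lowers the barrier by 8.1 kcal/mol and toluene lowers it by 4.2 kcal/mol. In SMD acetonitrile lowers the barrier by 8.4 kcal/mol and toluene lowers it by 3.7 kcal/mol. Which of the two continuum models is used, the conductor-like one or SMD, moves the barrier by no more than 0.5 kcal/mol for either solvent. The charges are IAO charges. As drawn, the labelled atoms are C9, which bears the ethyl and methyl groups, C5, which bears the bromine, and C7 and C4, the carbons bound to oxygen; at these atoms C9-C4 and C7-C5 form, and C9-C7 and C5-C4 drop to single bonds. Signs aside, the labelled atoms bear about as much charge at the transition state as at the reactant end of the path. Take 100 steps computed alike whose labelled atoms bear about as much charge, signs aside, at the transition state: acetonitrile in the conductor-like model lowers the barrier in 48 of them, leaves it about the same in 35 and raises it in 17; this step is among the 48 with the lower barrier; in SMD acetonitrile lowers this step's barrier.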